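`C[O:3][C:6]#N.N[C:8]#[N:9]`

In the first partner, O3 carries a methyl group and is bonded to C6, a nitrile carbon. In the second partner, the nitrile carbon C8 carries an amino group and is triple-bonded to N9. The step as drawn is `C[O:3][C:6]#N.N[C:8]#[N:9]>>C[O:3]/[N:9]=[C:8](/N)[C:6]#N`. Two new bonds form, C8-C6 and O3-N9, and O3-C6 breaks. C8-N9 is drawn as a triple bond in the reactant and as a double bond in the product. At the transition state the reacting atoms form a ring of four atoms: O3, C6, C8 and N9.

From these structures the forecaster reasoned that the amino group on C8 would push density onto N9. N9 should then be the best nucleophile present and should reach toward O3 as O3 let go of C6. The forecaster expected C6 to acquire carbanion character and C8 to become electrophilic only after that. C8-C6 would then close last. The forecaster concluded that the path would have one transition state but run in two stages. It judged that the forced exchange of a single bond against a triple bond in a four-membered arrangement would be costly. The push from the amino group and the leaving ability of the cyanide-like fragment should lower the barrier somewhat. The forecaster inferred that the transition state would be central, since bond breaking and the first bond formation should both have come some distance while the last bond was still open.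

For the calculation, barriers are counted from the complex of the two partners; unless something else is named they are given in electronic energy, in the gas phase, at B3LYP-D3(BJ)/def2-SVP. The bond orders are of Wiberg's kind, in the IAO basis. The atoms to look at are C6, C8, O3 and N9, and at 1% of the stretch of the path in which the bonds change the electronic energy at B3LYP-D3(BJ)/def2-SVP in the gas phase is 31.4 kcal/mol above the complex of the two partners, with C8-C6 at 2.19 Å (bond order 0.10), O3-N9 at 2.35 Å (0.02), O3-C6 at 1.28 Å (1.16).

Do the bonds change together or one after the other? Along the path C8-C6 changes before O3-C6, and along the path O3-N9 and O3-C6 change together. C8-C6 is half changed at 28% of the stretch of the path in which the bonds change, O3-N9 is half changed at 51% of that stretch, and O3-C6 is half changed at 55% of that stretch. The blind forecast that O3-N9 would change before C8-C6 along the path does not hold: along the path O3-N9 lags behind C8-C6. The forecast that the path would run in two stages does not hold: the path has a single stage.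

Where does the transition state lie? The transition state lies at 53% of the stretch of the path in which the bonds change. C8-C6 is further along than O3-N9 at the transition state, and C8-C6 is further along than O3-C6 at the transition state. Look again at C6, O3 and N9: at 53% of the stretch of the path in which the bonds change the electronic energy at B3LYP-D3(BJ)/def2-SVP in the gas phase is 72.1 kcal/mol above the complex of the two partners, with C8-C6 at 1.53 Å (bond order 0.85), O3-N9 at 1.90 Å (0.55), O3-C6 at 1.54 Å (0.67). The point at 53% of that stretch is not the path's end: its energy stands 55.5 kcal/mol above the minimum at the product end of the path. The calculation gives a 16.6 kcal/mol reaction energy in electronic energy between the minima at the two ends of the path at B3LYP-D3(BJ)/def2-SVP in the gas phase. The blind forecast that the transition state would be central does not hold: judged by how far the bond changes have come, the transition state is late.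

How high is the barrier of this step? The optimised path yields a 79.5 kcal/mol barrier in electronic energy above the complex of the two partners at ωB97M-V/def2-TZVP//B3LYP-D3(BJ)/def2-SVP in the gas phase. Beside it stands a 72.1 kcal/mol barrier in electronic energy above the complex of the two partners at B3LYP-D3(BJ)/def2-SVP in the gas phase. The blind forecast of 39.0 kcal/mol for the barrier in electronic energy above the complex of the two partners at B3LYP-D3(BJ)/def2-SVP in the gas phase came out 33.1 kcal/mol too low.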